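The question is how high the barrier of the step `C/[CH:3]=[CH:8]/[CH:2]=[CH2:7].C/[N:1]=[CH:5]/C1OCCO1>>C[C@@H:3]1[CH:8]=[CH:2][CH2:7][C@H:5](C2OCCO2)[N:1]1C` stands, and what that number depends on.

C3 carries a methyl group and sits at one end of the chain C3, C8, C2, C7, whose other end, C7, is a methylene end. N1 carries a methyl group, and C5, its double-bonded neighbour, carries the dioxolane ring, whose two oxygens make it an acetal. The new bonds are C7-C5 and C3-N1, which close a ring of six atoms in the product. C2-C8 rises to a double bond, while C7-C2, C8-C3 and C5-N1 each drop to a single bond. As drawn, from left to right, this step is a hetero-Diels-Alder reaction of a diene with a heterodienophile.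

From the structures one would expect the methyl group on C3 to make the diene a moderately willing donor. The forecaster judged the imine to be a simple neutral partner, and it reasoned that the acetal on C5 would withdraw only mildly. An imine with neither acid nor a strongly withdrawing group on N1 should be a sluggish two-atom partner. For the energy of the whole step, the forecaster reasoned that trading two pi bonds for two sigma bonds would be favourable. It argued that losing a carbon-nitrogen pi bond would repay less than the all-carbon case, and it expected the neighbouring methyl and acetal groups to cost energy in the product ring.

The setting, unless another is named: electronic energy, ωB97M-V/def2-TZVP//B3LYP-D3(BJ)/def2-SVP, the gas phase, with a barrier measured from the separated molecules. The calculation gives a barrier that comes to 24.0 kcal/mol in electronic energy above the separated molecules at ωB97M-V/def2-TZVP//B3LYP-D3(BJ)/def2-SVP in the gas phase. The blind forecast of 27.0 kcal/mol for the barrier in electronic energy above the separated molecules at ωB97M-V/def2-TZVP//B3LYP-D3(BJ)/def2-SVP in the gas phase was 3.0 kcal/mol too high.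

The same saddle point also carries a barrier that comes to 25.0 kcal/mol in electronic energy above the complex of the two partners at ωB97M-V/def2-TZVP//B3LYP-D3(BJ)/def2-SVP in the gas phase. The gap between the two zeros can also be read at the level of the geometries. Counted from the complex of the two partners the barrier in electronic energy at B3LYP-D3(BJ)/def2-SVP in the gas phase is 3.2 kcal/mol higher than counted from the separated molecules. The depth of the complex is no sharp number here: in a double-zeta basis close partners borrow each other's basis functions, and that lowers both the complex and the transition state by a few kcal/mol against the separated molecules.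

Next comes the level of theory, on unchanged geometries. One set of structures, the saddle point and the minima on both sides as optimised at B3LYP-D3(BJ)/def2-SVP, gives a barrier in electronic energy above the separated molecules in the gas phase of 16.7 kcal/mol at B3LYP-D3(BJ)/def2-SVP, 17.1 kcal/mol at B3LYP-D3(BJ)/6-31G(d), 20.9 kcal/mol at M06-2X/6-311+G(d,p), 19.8 kcal/mol at PBE0-D3(BJ)/def2-TZVP and 24.0 kcal/mol at ωB97M-V/def2-TZVP. Taken singly, in electronic energy in the gas phase, the change from B3LYP-D3(BJ)/def2-SVP to B3LYP-D3(BJ)/6-31G(d)//B3LYP-D3(BJ)/def2-SVP moves the barrier, counted from the separated molecules, by 0.4 kcal/mol: the two values count as about the same. In the next comparison, in electronic energy in the gas phase, the change from B3LYP-D3(BJ)/def2-SVP to M06-2X/6-311+G(d,p)//B3LYP-D3(BJ)/def2-SVP raises the barrier, counted from the separated molecules, by 4.2 kcal/mol. In the third, in electronic energy in the gas phase, the change from B3LYP-D3(BJ)/def2-SVP to PBE0-D3(BJ)/def2-TZVP//B3LYP-D3(BJ)/def2-SVP raises the barrier, counted from the separated molecules, by 3.1 kcal/mol.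

The continuum media come last among the settings. At B3LYP-D3(BJ)/def2-SVP, in electronic energy, a conductor-like polarizable continuum model of acetonitrile in place of the gas phase raises the barrier, counted from the separated molecules, by 2.2 kcal/mol, and at B3LYP-D3(BJ)/def2-SVP, in electronic energy, the SMD (solvation model based on density) continuum model of acetonitrile in place of the gas phase raises the barrier, counted from the separated molecules, by 2.0 kcal/mol. At B3LYP-D3(BJ)/def2-SVP, in electronic energy, a conductor-like polarizable continuum model of toluene in place of the gas phase raises the barrier, counted from the separated molecules, by 1.3 kcal/mol, and at B3LYP-D3(BJ)/def2-SVP, in electronic energy, the SMD (solvation model based on density) continuum model of toluene in place of the gas phase raises the barrier, counted from the separated molecules, by 1.3 kcal/mol.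

What remains is where the step leads. The path ends on a reaction energy that comes to -29.6 kcal/mol in electronic energy between the minima at the two ends of the path at ωB97M-V/def2-TZVP//B3LYP-D3(BJ)/def2-SVP in the gas phase. The same path shows a reaction energy that comes to -28.5 kcal/mol in electronic energy between the minima at the two ends of the path at B3LYP-D3(BJ)/def2-SVP in the gas phase. The step also carries a reaction energy that comes to -33.5 kcal/mol in electronic energy between the separate, relaxed molecules of the two sides at ωB97M-V/def2-TZVP//B3LYP-D3(BJ)/def2-SVP in the gas phase. The blind forecast of -28.0 kcal/mol for the reaction energy in electronic energy between the separate, relaxed molecules of the two sides at ωB97M-V/def2-TZVP//B3LYP-D3(BJ)/def2-SVP in the gas phase was 5.5 kcal/mol too high.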